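Here is the step as drawn: `C/[CH:7]=[N+:2](/C)[O-:4].C[C:1]#[C:5]C1CCC1>>C[C@H:7]1[N:2](C)[O:4][C:1](C)=[C:5]1C1CCC1`. What sits on the reacting atoms? Start with the nitrone. C7 carries a methyl group and a hydrogen, and it is double-bonded to N2. N2 carries a methyl group of its own and the formal positive charge, while O4, bonded to N2, carries the formal negative charge. Now the alkyne. C1 carries a methyl group, C5 carries a cyclobutyl group, a ring of four carbons, and a triple bond joins C1 and C5.

What has to change? Compare the two sides of the drawing. Two bonds form, C7-C5 and O4-C1, and these close a ring through C7, N2, O4, C1 and C5. C7-N2 drops to a single bond. C5-C1 drops to a double bond. The formal charges are gone from the product as drawn.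

As drawn, from left to right, this step is a 1,3-dipolar cycloaddition of a nitrone to an alkyne.

The saddle point and the minima on both sides were optimised at B3LYP-D3(BJ)/def2-SVP, the geometry's own level here. Every other level you meet today is a single point on those structures. How high is the barrier, and what is the reaction energy? How far do these numbers differ from one level to the next?

Let's fix the convention: unless something else is named, an energy here is an electronic energy at B3LYP-D3(BJ)/def2-SVP in the gas phase and a barrier is counted from the separated molecules. For this saddle point, the calculation gives a barrier of 10.8 kcal/mol at B3LYP-D3(BJ)/def2-SVP in the gas phase, in electronic energy, above the separated molecules. The two sides of the step are separated by a reaction energy of -46.1 kcal/mol at B3LYP-D3(BJ)/def2-SVP in the gas phase, in electronic energy, between the separate, relaxed molecules of the two sides.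

Now hold the structures still and change the level. Here the saddle point carries a barrier of 19.1 kcal/mol at B3LYP/6-31G(d)//B3LYP-D3(BJ)/def2-SVP in the gas phase, in electronic energy, above the separated molecules. For the step as a whole, you get a reaction energy of -38.9 kcal/mol at B3LYP/6-31G(d)//B3LYP-D3(BJ)/def2-SVP in the gas phase, in electronic energy, between the separate, relaxed molecules of the two sides. What is the shift? From B3LYP-D3(BJ)/def2-SVP to B3LYP/6-31G(d)//B3LYP-D3(BJ)/def2-SVP the barrier, counted from the separated molecules, rises by 8.3 kcal/mol; both barriers are in electronic energy in the gas phase.

One more single point remains, with another functional and another basis set. The saddle point now carries a barrier of 18.1 kcal/mol at ωB97X-D/def2-TZVP//B3LYP-D3(BJ)/def2-SVP in the gas phase, in electronic energy, above the separated molecules. The whole step comes out with a reaction energy of -44.9 kcal/mol at ωB97X-D/def2-TZVP//B3LYP-D3(BJ)/def2-SVP in the gas phase, in electronic energy, between the separate, relaxed molecules of the two sides. And the shift here? From B3LYP-D3(BJ)/def2-SVP to ωB97X-D/def2-TZVP//B3LYP-D3(BJ)/def2-SVP the barrier, counted from the separated molecules, rises by 7.3 kcal/mol; both barriers are in electronic energy in the gas phase.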